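`Fc1ccc([N:2]=[N+:6]=[N-:1])cc1.CN(C)[C:5]#[N:8]`

Ring to keep in mind: five atoms, N2, N6 and N1 from the azide chain, then N8 and C5 from the cyano group, in `Fc1ccc([N:2]=[N+:6]=[N-:1])cc1.CN(C)[C:5]#[N:8]>>CN(C)[c:5]1[n:2](-c2ccc(F)cc2)[n:6][n:1][n:8]1`. N2 carries the fluorinated aryl ring and C5 carries the dimethylamino group. Two new bonds close the ring: N2-C5 and N1-N8. The other three ring bonds, N2-N6, N6-N1 and C5-N8, are already there in the drawn reactants. As drawn, from left to right, this step is a 1,3-dipolar cycloaddition of an organic azide to a cyano group.

Open points for later me: how high is the saddle point on the way to this ring? And when somebody says "the barrier", which kind of energy do they mean, and counted from which starting point?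

Convention for these notes: unless something else is named, barriers are counted from the separated molecules and given in electronic energy, in the gas phase, at ωB97M-V/def2-TZVP//B3LYP-D3(BJ)/def2-SVP. The calculation gives a barrier of 25.5 kcal/mol at ωB97M-V/def2-TZVP//B3LYP-D3(BJ)/def2-SVP in the gas phase, in electronic energy, above the separated molecules.

Now go through the kinds of energy, one at a time. Zero-point energy comes next, with a barrier of 26.4 kcal/mol at ωB97M-V/def2-TZVP//B3LYP-D3(BJ)/def2-SVP in the gas phase, in electronic energy with zero-point energy, above the separated molecules. Enthalpy is the following entry, at a barrier of 25.8 kcal/mol at ωB97M-V/def2-TZVP//B3LYP-D3(BJ)/def2-SVP in the gas phase, in enthalpy, above the separated molecules. Free energy is the next stop, and here the saddle point stands at a barrier of 39.3 kcal/mol at ωB97M-V/def2-TZVP//B3LYP-D3(BJ)/def2-SVP in the gas phase, in free energy (harmonic, 1 atm), above the separated molecules. The barrier, counted from the separated molecules, rises by 13.8 kcal/mol when free energy (harmonic, 1 atm) takes the place of electronic energy at B3LYP-D3(BJ)/def2-SVP in the gas phase. Low modes are the next thing to treat, and that version has a barrier of 40.2 kcal/mol at ωB97M-V/def2-TZVP//B3LYP-D3(BJ)/def2-SVP in the gas phase, in free energy (low modes after Grimme, 1 atm), above the separated molecules.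

The standard state remains. The standard state of a free energy is the concentration or pressure at which each species is taken to stand when its free energy is counted, and for dissolved species it is a fixed concentration. On the molar footing the harmonic version comes to a barrier of 37.4 kcal/mol at ωB97M-V/def2-TZVP//B3LYP-D3(BJ)/def2-SVP in the gas phase, in free energy (harmonic, 1 M), above the separated molecules. The version with treated low modes comes to a barrier of 38.3 kcal/mol at ωB97M-V/def2-TZVP//B3LYP-D3(BJ)/def2-SVP in the gas phase, in free energy (low modes after Grimme, 1 M), above the separated molecules.

Then the starting point. The saddle point stands at a barrier of 32.3 kcal/mol at ωB97M-V/def2-TZVP//B3LYP-D3(BJ)/def2-SVP in the gas phase, in electronic energy, above the complex of the two partners. The free-energy counterpart is a barrier of 34.3 kcal/mol at ωB97M-V/def2-TZVP//B3LYP-D3(BJ)/def2-SVP in the gas phase, in free energy (low modes after Grimme, 1 M), above the complex of the two partners. How far apart are the two zeros? Counted from the complex of the two partners the barrier in electronic energy at B3LYP-D3(BJ)/def2-SVP in the gas phase is 8.7 kcal/mol higher than counted from the separated molecules. The depth of the complex is no sharp number here: in a double-zeta basis close partners borrow each other's basis functions, and that lowers both the complex and the transition state by a few kcal/mol against the separated molecules.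

The path ends at the closed ring, `CN(C)c1nnnn1-c1ccc(F)cc1`. The geometry level has a reaction energy of -22.7 kcal/mol at B3LYP-D3(BJ)/def2-SVP in the gas phase, in electronic energy, between the minima at the two ends of the path. The step shows a reaction energy of -27.4 kcal/mol at ωB97M-V/def2-TZVP//B3LYP-D3(BJ)/def2-SVP in the gas phase, in electronic energy, between the minima at the two ends of the path.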